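`c1ccc(O/[CH:7]=[CH:5]/[O:1][CH2:2][C:3]#[CH:4])cc1>>c1ccc(O[C@@H:7]([CH:4]=[C:3]=[CH2:2])[CH:5]=[O:1])cc1`

`Cl/[CH:7]=[CH:5]/[O:1][CH2:2][C:3]#[CH:4]>>Cl[C@H:7]([CH:4]=[C:3]=[CH2:2])[CH:5]=[O:1]`

As drawn, from left to right, either reaction is a propargyl Claisen-type [3,3]-sigmatropic rearrangement to an allene.

What stays the same in the phenoxy member and the chloro member is the reacting chain of six atoms: C7 is double-bonded to C5, C5 is bound to the ether oxygen O1, O1 to the methylene carbon C2, and C2 to C3, which is triple-bonded to the terminal carbon C4. Each reactant is a propargyl vinyl ether, with the substituted vinyl unit on one side of O1 and the propargyl unit on the other. In both members, C7-C4 forms and O1-C2 breaks, and the reacting atoms form a ring of six atoms at the transition state. In the same step, C5-O1 rises to a double bond, C2-C3 rises to a double bond and C7-C5 drops to a single bond; C3-C4, triple in the reactant, is double in the product. The one group that is changed stands on C7: a phenoxy group, bound through its oxygen, in the phenoxy member, and a chlorine atom in the chloro member. It sits directly on an atom that gains a bond, C7 being one end of C7-C4. Each product is an aldehyde, with C5 as its carbonyl carbon and O1 as its oxygen, and also an allene, running through C4 and C3 to a methylene end at C2. In the product, C7 carries hydrogen, the changed group, C5 and C4.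

The energies in both media rest on the geometries optimised in the gas phase; no lower barrier is named where the two lie within 1.0 kcal/mol; all barriers here are electronic energies from one level, B3LYP-D3(BJ)/def2-SVP; the two barriers have the same kind of zero: the reactant at its lowest located minimum.

The phenoxy member's barrier stands at 24.0 kcal/mol and the chloro member's at 25.6 kcal/mol in the gas phase: the two lie 1.6 kcal/mol apart, and the phenoxy member has the lower barrier.

The barriers in a conductor-like polarizable continuum model of toluene are 24.4 kcal/mol for the phenoxy member and 26.1 kcal/mol for the chloro member; the phenoxy member's is the lower by 1.7 kcal/mol.

Going from the gas phase to the conductor-like model of toluene, the barrier of the phenoxy member moves by +0.4 kcal/mol, that of the chloro member by +0.5 kcal/mol; the chloro member's barrier less the phenoxy member's makes a gap of +1.6 kcal/mol before the change and of +1.7 kcal/mol after, a move of 0.1 kcal/mol.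

For the 79 pairs counted in this class, which 54 reactions make up, by size, the median move is 0.3 kcal/mol for a barrier and 0.2 kcal/mol for a gap, and eight gaps of ten move by 0.3 kcal/mol or less; counted over the 64 pairs whose gap is called in the gas phase: the same order in the conductor-like model of toluene in 64, the other order in none, too close to call in none; this pair is among those counted.

If a further pair of this class is in question, take the gap in the gas phase as the estimate of the gap in the conductor-like model of toluene, usually to within 0.3 kcal/mol; a barrier by itself moves by 0.3 kcal/mol in the median, more than a gap (0.2 kcal/mol) but less than twice as far; what is counted is what the change of medium does to a pair's gap, not the error of the continuum model.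

For this pair the gap's move is 0.1 kcal/mol: within the 0.3 kcal/mol that covers eight cases of ten; the order of the two holds, with the phenoxy member the lower in the gas phase as in the conductor-like model of toluene.

How often such an estimate holds was counted on some computed cases of the class; for further cases it may hold less often.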